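`C[N:6]=[N+:3]=[N-:8].CCC(=O)/[CH:7]=[CH:4]\C`

Two new bonds have to be made here: N6-C4 and N8-C7. On the way C4-C7 drops to a single bond, and N6-N3 drops to a single bond as well. The reaction as drawn is `C[N:6]=[N+:3]=[N-:8].CCC(=O)/[CH:7]=[CH:4]\C>>CCC(=O)[C@@H:7]1[N:8]=[N:3][N:6](C)[C@@H:4]1C`. As drawn, from left to right, this step is a 1,3-dipolar cycloaddition of an azide to an alkene.

The azide carries a methyl group on N6. N6 and N8 are the two ends of its chain of three nitrogens, with N3 between them; N3 bears the formal positive charge and N8 the formal negative charge. In the alkene, C4 and C7 are the two ends of the double bond. C4 carries a methyl group, and C7 carries the carbonyl group, whose far side holds an ethyl group. The new bonds join N6 to the carbon with the methyl group and N8 to the carbon with the carbonyl group. The drawn product carries no formal charges and holds a ring of five atoms, three of them nitrogen and two of them carbon. In the computed transition state the reacting atoms form a ring of five atoms, and the carbonyl group on C7 is s-cis: its oxygen stands on the same side of its bond to C7 as the double bond C4-C7.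

The changes are followed here through the bonds themselves: by bond order is meant the Wiberg bond order in the IAO basis, by charge the IAO charge. Along the path the bonds change in one stage. Where on the path does the transition state lie? The transition state comes at 44% of the stretch of the path in which the bonds change.

How far have the two forming bonds come there? The two forming bonds have made 35% of their change in bond order at the transition state, on average: by that measure (under 40% early, over 60% late) it is early; where it lies on the way, in per cent of the stretch, is another measure.

For the energies, read every energy as electronic energy at B3LYP-D3(BJ)/def2-SVP in the gas phase unless the sentence names something else, and every barrier as measured from the complex of the two partners. How high is the transition state? The calculation gives an 18.7 kcal/mol barrier in electronic energy above the complex of the two partners at B3LYP-D3(BJ)/def2-SVP in the gas phase. Beside it stands a 22.1 kcal/mol barrier in electronic energy above the complex of the two partners at ωB97M-V/def2-TZVP//B3LYP-D3(BJ)/def2-SVP in the gas phase.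

Now to the atoms N6, C4, N8 and C7. What do N6-C4 and N8-C7 measure around the middle of the stretch? 51% of the way along the stretch of the path in which the bonds change the electronic energy at B3LYP-D3(BJ)/def2-SVP in the gas phase lies 18.2 kcal/mol above the complex of the two partners; N6-C4 measures 2.00 Å (bond order 0.46), N8-C7 measures 2.16 Å (0.39).

And what do the same two bonds measure toward the close of the stretch? 97% of the way along that stretch the energy lies at -11.0 kcal/mol; N6-C4 measures 1.53 Å (bond order 0.91), N8-C7 measures 1.62 Å (0.89).

At 97% of that stretch the path is not yet at its end: the energy there lies 6.8 kcal/mol above the minimum at the product end of the path. The step has a reaction energy in electronic energy between the minima at the two ends of the path at B3LYP-D3(BJ)/def2-SVP in the gas phase that comes to -17.8 kcal/mol.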